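Study notes, groups at the reacting atoms, read off the drawing: `CC[C:7]#[N+:3][CH2-:9].CCN(C)[C:2]#[N:4]>>CCN(C)[C:2]1=[N:4][CH2:9][N:3]=[C:7]1CC`. As drawn, from left to right, this step is a 1,3-dipolar cycloaddition of a nitrile ylide to a nitrile.

On the ylide, C7 carries an ethyl group and is triply bonded to N3, which bears the formal positive charge. N3 is joined on its other side to C9, a methylene end with two hydrogens and the formal negative charge. On the nitrile, C2 carries an amino nitrogen substituted with one methyl and one ethyl group, and N4 is the terminal nitrogen, bonded to C2 alone. Two bonds form: C7-C2 joins the two carbons, and C9-N4 joins the methylene end to the terminal nitrogen. The product is one neutral molecule with a five-membered ring of C2, N4, C9, N3 and C7: three carbons and two nitrogens. Nothing is drawn as broken outright. C2-N4 is triple in the nitrile and double in the ring, and the carbon-nitrogen triple bond of the ylide is also drawn double in the ring. C7 and C2 are neighbours in the ring and are its two substituted atoms, and C9 is a methylene between the two ring nitrogens.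

The energies are electronic, in the gas phase; reaction energies are differences between the separate, relaxed molecules of the two sides; the geometries come from B3LYP-D3(BJ)/def2-SVP and stay the same at both levels. This step's reaction energy reads -68.4 kcal/mol at M06-2X/def2-TZVP and -72.6 kcal/mol at ωB97M-V/def2-TZVP: a shift of -4.2 kcal/mol. Within the class, over 39 counted steps, the median shift is -3.8 kcal/mol and eight of ten fall between -4.1 kcal/mol and -3.3 kcal/mol; this step, one of those counted, lies under that span. On a further step of the class, take 3.8 kcal/mol off its reaction energy at M06-2X/def2-TZVP to estimate the one at ωB97M-V/def2-TZVP, allowing 0.5 kcal/mol, that span's farthest reach from its median; the margin tells how well the one level can stand in for the other in this class, not how accurate either is. Applied to this step, the rule turns -68.4 kcal/mol into -72.2 kcal/mol (less 3.8 kcal/mol), against -72.6 kcal/mol at ωB97M-V/def2-TZVP, 0.4 kcal/mol away, inside the margin; since the margin is the span's longer side, a step beyond the end nearer the median can still lie inside it.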